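Two bonds have to be broken in `COC(=O)[C@]1(OC(C)=O)C[C@@H:1]2[CH:4]=[N:6][C@@:3]1(C)[N:9]=[N:8]2>>COC(=O)[C@]1(OC(C)=O)C[CH:1]=[CH:4][N:6]=[C:3]1C.[N:8]#[N:9]`, C3-N9 and N8-C1, and none has to be made. Four further bonds change their order. C3-N6 rises to a double bond, C1-C4 rises to a double bond, and C4-N6 drops to a single bond. N9-N8, a double bond as drawn in the reactant, is drawn as a triple bond in the free nitrogen molecule.

What holds these atoms together at the start? In `COC(=O)[C@]1(OC(C)=O)C[C@@H:1]2[CH:4]=[N:6][C@@:3]1(C)[N:9]=[N:8]2`, C1 and C3 are bridgehead atoms, joined by three bridges of two atoms each. One bridge is C4 and N6, linked by a double bond. The second is N8 and N9, also linked by a double bond. The third is a methylene group and the quaternary carbon that bears the ester group and the acetate group. C3 also carries a methyl group, and C1 and C4 carry one hydrogen each.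

What leaves? The bridge of N8 and N9 is cut at both ends, at C1 and at C3, and its two atoms depart as `N#N`.

What stays behind? The two remaining bridges and the two bridgehead atoms make a single ring of six atoms: C1, C4, N6, C3, the quaternary carbon and the methylene carbon. This ring is `COC(=O)[C@]1(OC(C)=O)C[CH:1]=[CH:4][N:6]=[C:3]1C`. Its double bonds lie between C1 and C4 and between N6 and C3, and C4 and N6 are now joined by a single bond. The methyl group stays on C3, and the ester and acetate groups stay on the quaternary carbon. Of the three stereocentres drawn in the reactant, only the quaternary carbon remains one in the product.

All of these changes belong to one step, with one saddle point between the reactant and the products. How high is that saddle point?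

No structure was relaxed in a solvent: each number there rests on single points at the gas-phase geometries and is set against the gas phase; energies are electronic, at B3LYP-D3(BJ)/def2-SVP, the barrier counted from the minimum at the reactant end of the path; 0.5 kcal/mol or less counts as about the same.

The calculation gives this step a barrier of 6.3 kcal/mol in the gas phase.

For acetonitrile, the conductor-like model raises the barrier by 1.6 kcal/mol; SMD raises it by 2.1 kcal/mol.

For toluene, the conductor-like model raises the barrier by 0.9 kcal/mol; SMD raises it by 1.0 kcal/mol.

In the conductor-like model the barrier comes out 0.7 kcal/mol higher in acetonitrile than in toluene.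

The charges are IAO charges.

The labelled atoms are the bridgehead carbons C1 and C3, the bridge atoms C4 and N6, and the departing atoms N8 and N9, and at them C3-N9 and N8-C1 break and C3-N6, C1-C4, C4-N6 and N9-N8 change their order.

Signs aside, the labelled atoms bear about as much charge at the transition state as at the reactant end of the path.

In every 100 steps computed alike whose labelled atoms bear about as much charge, signs aside, at the transition state, acetonitrile in the conductor-like model lowers the barrier in 47, raises it in 18 and leaves it about the same in 35: this step belongs to the 18 with the higher barrier; in SMD acetonitrile raises this step's barrier.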